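Consider the fluoro member, `F/[CH:5]=[CH:4]/[CH:9]=[CH2:6].CN(C)C(=O)C[CH:8]=[O:7]>>CN(C)C(=O)C[C@@H:8]1[CH2:6][CH:9]=[CH:4][C@H:5](F)[O:7]1`, beside the hydrogen member, `[CH2:6]=[CH:9][CH:4]=[CH2:5].CN(C)C(=O)C[CH:8]=[O:7]>>CN(C)C(=O)C[C@@H:8]1[CH2:6][CH:9]=[CH:4][CH2:5][O:7]1`. The two drawings differ at one atom: C5 carries fluorine in the one and a hydrogen in its place in the other. In each drawing a four-carbon chain with two double bonds meets the aldehyde `CN(C)C(=O)CC=O`, and the product is a ring of six atoms that contains one oxygen.

The five members share this reacting skeleton. Two bonds form: C6-C8 joins the methylene end of the chain to the aldehyde carbon, and C5-O7 joins the opposite end of the chain to the aldehyde oxygen. The reacting atoms form a ring of six atoms at the transition state, running from C5 through C4, C9, C6 and C8 to O7. Within the chain the drawn bonds rearrange. C6-C9 drops to a single bond, C4-C5 drops to a single bond, and C9-C4 rises to a double bond, and that is where the ring of the product carries its double bond. On the aldehyde side, C8-O7 drops to a single bond. The dimethylamide group hangs from C8 through a methylene unit in every member, and it is drawn alike on both sides of the arrow.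

The group on C5 alone changes from member to member. Beside the two dienes already drawn stand `[CH2:6]=[CH:9]/[CH:4]=[CH:5]/Cl` for the chloro member, `[CH2:6]=[CH:9]/[CH:4]=[CH:5]/C` for the methyl member and `[CH2:6]=[CH:9]/[CH:4]=[CH:5]/C(F)(F)F` for the trifluoromethyl member. C5 is itself a reacting atom, the carbon of the new bond to O7. The varied group therefore stands directly on one of the atoms that change their bonding, whereas C6, at the opposite terminus, carries two hydrogens in all five members.

The atom joined to C5 sorts the members into three sets as drawn. In the fluoro and chloro members a halogen stands on C5. In the methyl and trifluoromethyl members a carbon atom stands there, bearing three hydrogens in the one case and three fluorines in the other. In the hydrogen member C5 is a plain methylene end. In the products of the fluoro and chloro members, C5 holds the halogen and O7 on one carbon. In the four products with a group other than hydrogen, C5 is a stereocentre alongside C8, whereas the hydrogen member has C8 as its one stereocentre.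

Three questions stand open. How high is the climb from the separated molecules for each member? What do the two new bonds look like at the transition state? And does the energy of the whole change go with that climb?

Unless something else is named, an energy here is an electronic energy at ωB97M-V/def2-TZVP on geometries from B3LYP-D3(BJ)/def2-SVP in the gas phase and a barrier is counted from the separated molecules. Each member's transition state is the endo one; the exo paths are not compared here. The five saddle points stand, in rising order of the barrier in electronic energy above the separated molecules at ωB97M-V/def2-TZVP//B3LYP-D3(BJ)/def2-SVP in the gas phase: the fluoro member, 19.4 kcal/mol; the methyl member, 21.5 kcal/mol; the chloro member, 23.5 kcal/mol, and the trifluoromethyl member, 23.5 kcal/mol, about the same; the hydrogen member, 25.0 kcal/mol. Across the members the calculation finds a range of 5.6 kcal/mol between the lowest and the highest value of the barrier in electronic energy above the separated molecules at ωB97M-V/def2-TZVP//B3LYP-D3(BJ)/def2-SVP in the gas phase in the series. These numbers name the height of each saddle point and leave its build open.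

What are the distances across the two new bonds at that point? For the two halogens, the optimised structures have lengths of 2.02 Å for C6-C8 and 2.08 Å for C5-O7 at the transition state of the fluoro member, and lengths of 1.97 Å for C6-C8 and 2.10 Å for C5-O7 at the transition state of the chloro member. With a carbon atom on C5 there are lengths of 1.99 Å for C6-C8 and 2.10 Å for C5-O7 at the transition state of the methyl member, and lengths of 1.98 Å for C6-C8 and 2.07 Å for C5-O7 at the transition state of the trifluoromethyl member. With hydrogen on C5 the geometry has lengths of 2.02 Å for C6-C8 and 2.05 Å for C5-O7 at the transition state of the hydrogen member.

A distance between two atoms is one measure, and the bonding between them is another. How far has each new bond come at the transition state? Bond orders are Wiberg bond orders in the IAO basis, at B3LYP-D3(BJ)/def2-SVP.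

Begin again with the fluoro member, where the halogen stands on the carbon that bonds to O7. C6-C8 stands at 49% of its change in bond order at the transition state of the fluoro member, while C5-O7 stands at 28% of its change in bond order. At the transition state of the fluoro member, C6-C8 is further along than C5-O7, and the transition state of the fluoro member is early.

The chloro drawing departs from the fluoro drawing in the halogen alone. Here C6-C8 stands at 51% of its change in bond order at the transition state of the chloro member, and C5-O7 stands at 28% of its change in bond order. On the two bonds of this member, C6-C8 is further along than C5-O7 at the transition state of the chloro member; on the place of the saddle point along the path, the transition state of the chloro member is early.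

The two members with carbon on C5 come next. For the methyl group, C6-C8 stands at 50% of its change in bond order at the transition state of the methyl member, while C5-O7 stands at 32% of its change in bond order. C6-C8 is further along than C5-O7 at the transition state of the methyl member, and the transition state of the methyl member is central. Three fluorines in place of the three hydrogens of that group give the trifluoromethyl drawing. There C6-C8 stands at 51% of its change in bond order at the transition state of the trifluoromethyl member, and C5-O7 stands at 34% of its change in bond order. C6-C8 is further along than C5-O7 at the transition state of the trifluoromethyl member, and the transition state of the trifluoromethyl member is central.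

The hydrogen member remains, with nothing beyond hydrogen on C5. C6-C8 stands at 48% of its change in bond order at the transition state of the hydrogen member, while C5-O7 stands at 35% of its change in bond order. As for its place along the path, the transition state of the hydrogen member is central.

One quantity is still open, and it belongs to the two ends of the arrow. Every member ends in the same ring of atoms, with its own group on C5 beside the ring oxygen. The calculation arranges the five products, in rising order of the reaction energy in electronic energy between the separate, relaxed molecules of the two sides at ωB97M-V/def2-TZVP//B3LYP-D3(BJ)/def2-SVP in the gas phase: the fluoro member, -37.5 kcal/mol; the chloro member, -32.8 kcal/mol; the methyl member, -29.8 kcal/mol, and the trifluoromethyl member, -29.5 kcal/mol, about the same; the hydrogen member, -28.2 kcal/mol.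

Does the reaction energy go along with the barrier here?

Among the five members, in seven of the eight pairs that differ in both, the lower barrier in electronic energy above the separated molecules at ωB97M-V/def2-TZVP//B3LYP-D3(BJ)/def2-SVP in the gas phase goes with the lower reaction energy between the separate, relaxed molecules of the two sides, in the other one with the higher; in one further pair the barrier differs though the reaction energy does not.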